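What could the forecaster see, and what could it not? It had the structures, the bonds that change, the level and the medium; it had no number of the calculation. The reaction stands as `CC(C)C[C:5]1=[CH:4][CH:9]=[CH:8][C@:3]1(C)[CH:6]=O>>CC(C)C[C@@:5]1([CH:6]=O)[CH:4]=[CH:9][CH:8]=[C:3]1C`. As drawn, from left to right, this step is a [1,5]-sigmatropic shift of an acyl group around a cyclopentadiene ring.

The drawing can be read without any computing. The ring has five carbons: C3, C5, C4, C9 and C8. On the left, C3 is quaternary and bears the methyl group, the formyl carbon C6 and its ring neighbours C5 and C8. C5 carries the isobutyl group and a double bond to C4, and a second ring double bond joins C9 and C8. On the right, C5 is the quaternary carbon, with the isobutyl group and C6 on it, while C3 keeps its methyl group and has a double bond to C8. So C6-C5 forms and C6-C3 breaks. Around the ring, C5-C4 drops to a single bond, C4-C9 rises to a double bond, C9-C8 drops to a single bond and C3-C8 rises to a double bond. Neither side carries a formal charge.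

The structures alone leave the height of the barrier and the lengths at the transition state open, and the forecaster had to reason toward both. It reasoned that the carbonyl carbon would be electron poor. The forecaster pictured C6 bridging C3 and C5 at the transition state. The ring diene could then donate into the carbonyl, while the bond to the ring would loosen. A barrier under that of a plain alkyl group was therefore expected. The forecaster reasoned that both partial bonds would be stretched in such a bridge. It also reasoned that the isobutyl group on C5 would leave the forming bond a touch less developed. C6-C5 was therefore expected to be slightly longer than C6-C3. With the two lengths so close, the transition state should stand centrally between reactant and product.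

What has to be settled before any energy means anything? The terms come first. The level is ωB97M-V/def2-TZVP//B3LYP-D3(BJ)/def2-SVP in the gas phase, the energies are given in electronic energy and a barrier is counted from the minimum at the reactant end of the path, unless something else is named. Is there a saddle point of the right kind? The transition state carries a single imaginary frequency of 431i cm-1, and the path has a single stage.

Is the gas phase a fair place to ask about the height? At B3LYP-D3(BJ)/def2-SVP, in electronic energy, the SMD (solvation model based on density) continuum model of acetonitrile in place of the gas phase moves the barrier, counted from the reactant at its lowest located minimum, by 0.6 kcal/mol: the two values count as about the same. The other medium tells the same way: at B3LYP-D3(BJ)/def2-SVP, in electronic energy, the SMD (solvation model based on density) continuum model of toluene in place of the gas phase moves the barrier, counted from the reactant at its lowest located minimum, by 0.4 kcal/mol: the two values count as about the same. Does the height hang on the choice of functional? With the saddle point and the minima on both sides kept as optimised at B3LYP-D3(BJ)/def2-SVP, the barrier in electronic energy above the minimum at the reactant end of the path in the gas phase comes to 12.8 kcal/mol at B3LYP-D3(BJ)/def2-SVP, 13.0 kcal/mol at B3LYP-D3(BJ)/6-31G(d), 12.3 kcal/mol at M06-2X/6-311+G(d,p), 13.7 kcal/mol at ωB97X-D/6-311+G(d,p) and 13.5 kcal/mol at ωB97M-V/def2-TZVP. The blind forecast of 23.0 kcal/mol for the barrier in electronic energy above the minimum at the reactant end of the path at ωB97M-V/def2-TZVP//B3LYP-D3(BJ)/def2-SVP in the gas phase came out 9.5 kcal/mol too high.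

How do the two ends of the path compare? The calculation arrives at a reaction energy of 0.3 kcal/mol in electronic energy between the minima at the two ends of the path at ωB97M-V/def2-TZVP//B3LYP-D3(BJ)/def2-SVP in the gas phase.

Now the two changing bonds, each from its own baseline. The breaking bond starts as C6-C3 at 1.55 Å at the reactant end of the path. The optimised structure then has C6-C3 at 1.87 Å at the transition state. For the breaking bond, the forecast of 2.05 Å for C6-C3 came out 0.18 Å too long. The forming bond has its baseline at the other side, C6-C5 at 1.55 Å at the product end of the path. Between the ends stands C6-C5 at 1.87 Å at the transition state. The forecast of 2.10 Å for C6-C5 came out 0.23 Å too long. Set side by side, C6-C5 at the transition state, 1.87 Å, and C6-C3, 1.87 Å, are about the same.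

Lengths alone do not say how far each bond has come, and for that a scale is needed. The charges are IAO charges and the bond orders are of Wiberg's kind, in the IAO basis, at B3LYP-D3(BJ)/def2-SVP. What do the three carbons carry? C6 has 0.27 e on C6 at the reactant end of the path and 0.26 e on C6 at the transition state. C3 has -0.02 e on C3 at the reactant end of the path and 0.01 e on C3 at the transition state. C5 has 0.01 e on C5 at the reactant end of the path and 0.01 e on C5 at the transition state.

And the ring? The computed structure has a C3-C8 bond order of 1.28 and a C4-C9 bond order of 1.43. Beside them stand a C5-C4 bond order of 1.29 and a C9-C8 bond order of 1.44. At the migrating carbon there are a C6-C5 bond order of 0.44 and a C6-C3 bond order of 0.45. What does the motion over the saddle point look like? Of the stretching of the two forming and breaking bonds in the imaginary mode, C6-C5 makes up 46%, and of the stretching of the two forming and breaking bonds in the imaginary mode, C6-C3 makes up 54%.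

How far along are the bonds on the scale of their whole change? C6-C5 stands at 47% of its change in bond order at the transition state, and C6-C3 stands at 53% of its change in bond order. On average the two forming and breaking bonds stand at 50% of their change in bond order. The calculation assigns a synchronicity of 0.93 at the transition state. As for the look of this structure, the blind forecast that the transition state would be central holds: this is a central transition state.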